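`CC(=O)c1ccc([C:2]2=[CH:4][CH2:5]N(C)[CH2:9]2)cc1`

Look at the groups around the ring as you read this reaction, a methyl group on the ring nitrogen and a para-acetylphenyl group on C2: `CC(=O)c1ccc([C:2]2=[CH:4][CH2:5]N(C)[CH2:9]2)cc1>>CC(=O)c1ccc(-[c:2]2[cH:4][cH:5]n(C)[cH:9]2)cc1.[H][H]`. As drawn, from left to right, this step is a loss of dihydrogen from a five-membered ring (a 1,4-elimination across the ring).

Which atoms take part? On the left you have a five-membered ring made of C2, C4, C5, C9 and the ring nitrogen. C2 and C4 share the one ring double bond. C2 carries the aryl group and C4 carries one hydrogen. C5 and C9 are the two methylene carbons, and each of them is bonded to the ring nitrogen, so both carbons that give up a hydrogen stand next to the atom bearing the methyl group. The other ring neighbour of C5 is C4, and the other ring neighbour of C9 is C2, the carbon with the aryl group. The acetyl group stands para to the five-membered ring on the benzene ring, and no bond of either group changes.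

What must happen to get from left to right? Two bonds break, C5-H5 and C9-H9. One bond forms, H5-H9, and that gives dihydrogen, the second product. Three ring bonds change as well. C5-C4 rises to a double bond. C2-C9 rises to a double bond. C4-C2 drops to a single bond.

And what do you have on the right? You have a pyrrole ring, in which C5 and C9 now bear one hydrogen each.

Electronic energies in the gas phase, barriers from the reactant at its lowest located minimum; both levels on geometries from B3LYP-D3(BJ)/def2-SVP. 47.1 kcal/mol at B3LYP/def2-SVP, 45.6 kcal/mol at B3LYP-D3(BJ)/def2-SVP: this step's barrier moves by -1.5 kcal/mol between the two. Over 149 steps of the class, computed alike, that change has a median of -1.5 kcal/mol; its middle eight tenths run from -2.1 kcal/mol to -0.9 kcal/mol: this step lies inside that span. What to allow for on a next step of this class computed alike: 0.6 kcal/mol around the barrier at B3LYP/def2-SVP with the class's median added, as in eight of ten or more of these steps. For this step too the sum came within the allowance: 45.6 kcal/mol, 0.0 kcal/mol from its barrier at B3LYP-D3(BJ)/def2-SVP.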